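We start with the groups next to the metal, and we put the whole step on the board: `[Rh+2:2]<-1<-2<-3<-4(<-[n:1]5c(nc(COc6cc(ccc6)F)cc5OC)-c5nccc[cH:4]5)([O:3]C(C(C)(C)C)=[O:5])<-[c]5(C)[c]4([c]1([c]2([c-]53C)C)C)C>>[Rh+2:2]<-1<-2<-3<-4<-5(<-[O:3]=C(C(C)(C)C)[OH:5])([c:4]6cccnc6-c6[n:1]5c(cc(n6)COc5cc(F)ccc5)OC)<-[c]5(C)[c]1(C)[c-]4([c]2([c]53C)C)C`. The ligands of Rh2 at the start include pentamethylcyclopentadienyl and pivalate. N1 of the pyrimidine also sits on Rh2, and that pyrimidine carries a methoxy group on one side of N1 and a pyridine ring on the other, with C4 and its H4 on the pyridine ring. O3 holds the carboxylate to the metal, and O5 has no bond to it. Away from the metal, a fluorinated phenoxy group hangs on a methylene arm of the pyrimidine. In kind, the step is a metalation of an aromatic carbon by rhodium, with the proton passed to a bound carboxylate. By the drawing, Rh2-C4 and H4-O5 form, and C4-H4 breaks. At the start C4 is within reach of Rh2, a contact that is not drawn. Energies and structures rest on the neural network potential OrbMol v2. The complex is a singly charged cation, taken without a counterion.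

The forecaster saw a note on the starting form, the drawing and the kind of step, and no number. It took the metal for an electron-poor cationic centre and O5, free of the metal, for a strong base in position to pick up H4. With N1 as anchor and C4 already touching the metal, it reckoned the cost of bringing the substrate into position already paid, which left a modest barrier, spent mostly on stretching C4-H4 and on turning the rings towards a common plane. The pyridine nitrogen, it thought, made H4 somewhat acidic, while the methoxy group beside N1 crowded the saddle point and the start alike, for a small net effect. For the end it weighed the lost attraction between carboxylate and cation against the strong metal-aryl bond and the relief of the strained contact, and it settled on a slightly downhill step. It pictured the saddle point as a proton transfer with Rh2-C4 nearly formed and C4-H4 stretched roughly midway.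

Now we walk the path, and we take the metal first. How far does C4 travel towards Rh2? Rh2-C4 passes from 2.62 Å in the starting form to 2.22 Å at the top of the barrier and to 2.02 Å in the final form. On Rh2-C4 in the transition state the forecaster named 2.20 Å, which is 0.02 Å too short. Then we follow the hydrogen in flight. In the starting form C4-H4 is 1.09 Å, at the top of the barrier 1.30 Å. The forecast of 1.34 Å for C4-H4 in the transition structure lay 0.04 Å too long. H4-O5 moves from 1.33 Å at the top of the barrier to 0.98 Å in the final form. The angle C4-H4-O5 measures 168° at the top of the barrier. In the final form Rh2 keeps the acid through O3, and N1 and C4 complete a metallacycle. Rh2-O3 goes from 2.05 Å in the starting form to 2.10 Å at the top of the barrier and to 2.17 Å in the final form. The angle N1-Rh2-C4 moves from 76° at the top of the barrier to 79° in the final form. The angle O3-Rh2-C4 is 94° at the top of the barrier.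

OrbMol v2 was fitted to ωB97M-V/def2-TZVPD; a small network taught at this level on like steps corrected the electronic energies. Zero-point energy is not part of the electronic energies, and a hydrogen moves in this step. Barriers start from the starting form, as gas-phase electronic energy. Along the path we count a climb of 9.0 kcal/mol to the saddle point. The barrier rests on a single starting conformer. The barrier starts from the form with one free carboxylate arm, not from the chelate. The forecast of 10.0 kcal/mol for the barrier proved 1.0 kcal/mol too high. The end lies 9.5 kcal/mol below the start. The guess for the end minus the start, -3.0 kcal/mol, came out 6.5 kcal/mol too high.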